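`COC[C:3]#[C:2][CH2:9][B:8]1OCCO1.C[CH:4]=[O:5]`

A methoxymethyl group sits on C3 and a methylene carbon, C9, bearing the boron atom B8 sits on C2 in the reaction as drawn: `COC[C:3]#[C:2][CH2:9][B:8]1OCCO1.C[CH:4]=[O:5]>>COC[C:3](=[C:2]=[CH2:9])[C@H:4](C)[O:5][B:8]1OCCO1`. As drawn, from left to right, this step is a propargylboration of an aldehyde, in which the far end of the triple bond takes the carbonyl carbon over a ring of six. The left side holds two molecules. One is an alkyne, with C3 and C2 joined by the triple bond; B8 belongs to a ring of five atoms, closed by two oxygens and an ethylene bridge. The other is acetaldehyde, in which C4 bears a methyl group and a hydrogen and is doubly bonded to O5. The right side holds one molecule, an allene, with C9 as its methylene end and C3 as its substituted end. Two bonds are new there, C3-C4 and B8-O5, and C9-B8 is gone. C3-C2 drops to a double bond, C2-C9 rises to a double bond, and O5-C4 drops to a single bond. C4 is now a stereocentre, drawn as one configuration, with a hydrogen, the methyl group, O5 and C3 around it. O5 now links C4 to boron, which carries three oxygens and no carbon. One set of geometries, optimised at B3LYP-D3(BJ)/def2-SVP, serves both levels; by reaction energy is meant the difference between the separate, relaxed molecules of the two sides; the comparison is of electronic energies in the gas phase. This step's reaction energy is -40.1 kcal/mol at B3LYP/def2-SVP and -49.2 kcal/mol at B3LYP-D3(BJ)/def2-SVP; the shift is -9.1 kcal/mol. In this class, with 48 steps counted, shifts run from -7.3 kcal/mol to -4.4 kcal/mol in eight cases of ten, with a median of -5.8 kcal/mol; this step is among those counted and lies under that span. For a further step of this class, the estimate of the reaction energy at B3LYP-D3(BJ)/def2-SVP is the value at B3LYP/def2-SVP less 5.8 kcal/mol, with a margin of 1.5 kcal/mol, that span's farthest reach from its median; what the margin covers is the shift's spread among the counted steps, not the error of either level. Applied to this step, the rule turns -40.1 kcal/mol into -45.9 kcal/mol (less 5.8 kcal/mol); the value computed at B3LYP-D3(BJ)/def2-SVP is -49.2 kcal/mol, a gap of 3.3 kcal/mol, outside the margin; taken over unchanged, the value at B3LYP/def2-SVP would lie 9.1 kcal/mol from the one at B3LYP-D3(BJ)/def2-SVP.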